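I read this one the way I read any scheme: the drawing first. The reactant `CCC[C:8]1=[CH:3][C:9](=[O:4])[C:5](=[O:1])[O:6]1` is a five-membered ring with a propyl chain on C8. C8 has a ring double bond to C3, and C3 carries one hydrogen. Next along the ring comes C9 with its carbonyl oxygen O4, then C5 with its carbonyl oxygen O1, and the ring oxygen O6 joins C5 back to C8. So two carbonyl carbons, C5 and C9, sit side by side, and C5 is also tied to O6. The propyl chain takes no part in the bonds that change.

The step removes C5 and O1 as carbon monoxide, `[C-:5]#[O+:1]`, and leaves the open-chain ketene `CCC[C:8](=[O:6])[CH:3]=[C:9]=[O:4]`. Two bonds break, O6-C5 and C5-C9. In the remaining chain, O6-C8 rises to a double bond, C3-C8 drops to a single bond and C9-C3 rises to a double bond, while in the departing carbon monoxide C5-O1 rises to a triple bond. O6 ends as a ketone oxygen on C8, and O4 ends as the ketene oxygen on C9.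

The forecaster reasoned that a lone pair on O6 would push into C8, that the C8-C3 electrons would shift onto C3-C9, and that this would expel C5 from C9. It expected C5-C9 to lengthen first, since a bond between two carbonyl carbons should be weak. The forecaster judged O6-C5 to be the stronger bond and expected it to give way in a second stage beyond the saddle point. That would make one saddle point on a path in two stages. The forecaster reasoned that the barrier would come from opening the ring and from making a high-energy ketene. The transition state should be central, neither early nor late.

Now for the molecule along the path. For the numbers that come, energies are given in electronic energy at B3LYP-D3(BJ)/def2-SVP in the gas phase, unless something else is named, and a barrier is counted from the minimum at the reactant end of the path. By bond order is meant the Wiberg bond order in the IAO basis.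

Start at the reactant end of the stretch and watch the two bonds to C5. At 1% of the stretch of the path in which the bonds change the electronic energy at B3LYP-D3(BJ)/def2-SVP in the gas phase is 4.4 kcal/mol above the minimum at the reactant end of the path, with O6-C5 at 1.46 Å (bond order 0.89), C5-C9 at 1.63 Å (0.83).

Where along the stretch does the top of the climb sit? The transition state lies at 48% of the stretch of the path in which the bonds change. What do the two bonds to C5 look like up there? At 48% of the stretch of the path in which the bonds change the electronic energy at B3LYP-D3(BJ)/def2-SVP in the gas phase is 26.9 kcal/mol above the minimum at the reactant end of the path, with O6-C5 at 2.06 Å (bond order 0.26), C5-C9 at 2.07 Å (0.36). The climb to that top comes out as a 26.9 kcal/mol barrier in electronic energy above the minimum at the reactant end of the path at B3LYP-D3(BJ)/def2-SVP in the gas phase. Beside it stands a 27.2 kcal/mol barrier in electronic energy above the minimum at the reactant end of the path at ωB97M-V/def2-TZVP//B3LYP-D3(BJ)/def2-SVP in the gas phase. For the height of the saddle point: the blind forecast of 33.0 kcal/mol for the barrier in electronic energy above the minimum at the reactant end of the path at B3LYP-D3(BJ)/def2-SVP in the gas phase lies 6.1 kcal/mol over the calculated value. The blind forecast that the transition state would be central does not hold: judged by how far the bond changes have come, the transition state is late.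

Which of the two bonds to C5 moves first, and how do the two compare at the top? O6-C5 is half changed at 27% of the stretch of the path in which the bonds change, and C5-C9 is half changed at 43% of that stretch. At the transition state, C5-C9 is less advanced than O6-C5. As for the sequence, the blind forecast that C5-C9 would change before O6-C5 along the path does not hold: along the path C5-C9 lags behind O6-C5.

The final point to look at lies at the product end of the stretch, with the same two bonds in view. At 98% of the stretch of the path in which the bonds change the electronic energy at B3LYP-D3(BJ)/def2-SVP in the gas phase is 21.7 kcal/mol above the minimum at the reactant end of the path, with O6-C5 at 2.48 Å (bond order 0.07), C5-C9 at 2.71 Å (0.05). Then the shape of the whole path: the blind forecast that the path would run in two stages does not hold: along the path the bonds change in one stage.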